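In `NC(=O)[N+:6](O)([O-:9])[C:7](N)=O` the nitrogen N6 carries four substituents and a formal positive charge. They are a hydroxyl group, the oxide oxygen O9 with its formal negative charge, and two carbamoyl groups. One of these carbamoyl groups is attached through the carbonyl carbon C7, which also bears an amino group and a doubly bonded oxygen. O9 and C7 are both bonded to N6, so they are neighbours across one atom.

What has to change to reach `NC(=O)[N:6](O)[O:9][C:7](N)=O`? The bond N6-C7 breaks and the bond C7-O9 forms. The carbamoyl group moves from nitrogen to the adjacent oxygen, and both formal charges disappear from the drawing. N6 keeps the hydroxyl group and the other carbamoyl group.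

What shape does the saddle point take? The reacting atoms N6, C7 and O9 form a ring of three atoms there. The saddle point and the minima on both sides of it were optimised at B3LYP-D3(BJ)/def2-SVP in the gas phase.

How high is the climb to this ring, and how does the number depend on the level that evaluates it? A convention comes ahead of the energies: what follows is electronic energy at B3LYP-D3(BJ)/def2-SVP in the gas phase wherever nothing else is named, with each barrier counted from the minimum at the reactant end of the path. For the migration of C7 the geometry's own level yields a 16.3 kcal/mol barrier in electronic energy above the minimum at the reactant end of the path at B3LYP-D3(BJ)/def2-SVP in the gas phase.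

What do the other levels say about the same climb? Leaving out the dispersion term produces a 15.6 kcal/mol barrier in electronic energy above the minimum at the reactant end of the path at B3LYP/def2-SVP//B3LYP-D3(BJ)/def2-SVP in the gas phase. Next in line stands an 11.7 kcal/mol barrier in electronic energy above the minimum at the reactant end of the path at M06-2X/def2-TZVP//B3LYP-D3(BJ)/def2-SVP in the gas phase. The remaining level returns a 12.8 kcal/mol barrier in electronic energy above the minimum at the reactant end of the path at ωB97M-V/def2-TZVP//B3LYP-D3(BJ)/def2-SVP in the gas phase.

Where does the path end in energy? The geometry's own level finds a reaction energy of -26.3 kcal/mol in electronic energy between the minima at the two ends of the path at B3LYP-D3(BJ)/def2-SVP in the gas phase. Beside it stands a reaction energy of -27.2 kcal/mol in electronic energy between the minima at the two ends of the path at B3LYP/def2-SVP//B3LYP-D3(BJ)/def2-SVP in the gas phase. The third entry is a reaction energy of -31.6 kcal/mol in electronic energy between the minima at the two ends of the path at M06-2X/def2-TZVP//B3LYP-D3(BJ)/def2-SVP in the gas phase, and the fourth is a reaction energy of -29.4 kcal/mol in electronic energy between the minima at the two ends of the path at ωB97M-V/def2-TZVP//B3LYP-D3(BJ)/def2-SVP in the gas phase.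

How do the barriers stand against that of the geometry's own level? As for the dispersion term, at B3LYP-D3(BJ)/def2-SVP, in electronic energy, the D3(BJ) dispersion term moves the barrier, counted from the minimum at the reactant end of the path, by 0.7 kcal/mol, which counts as about the same. In electronic energy in the gas phase, the change from B3LYP-D3(BJ)/def2-SVP to M06-2X/def2-TZVP//B3LYP-D3(BJ)/def2-SVP lowers the barrier, counted from the minimum at the reactant end of the path, by 4.5 kcal/mol. In electronic energy in the gas phase, the change from B3LYP-D3(BJ)/def2-SVP to ωB97M-V/def2-TZVP//B3LYP-D3(BJ)/def2-SVP lowers the barrier, counted from the minimum at the reactant end of the path, by 3.5 kcal/mol.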